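Start with what the forecaster could see, and what it could not. It had the drawn structures, the list of bonds that change, the method and the medium. It had no number from the calculation. You are in the same position for a moment, so look at the reactant, `[H]/N=[C:8](/[C-:6]=[O+:5]\[H])\[CH:2]=C/C`. C8 is the imine carbon. It is bonded to nitrogen, to C6 and to C2, the near end of the propenyl group. C6 carries a formal negative charge and is joined to O5, which bears a hydrogen and a formal positive charge. Now look at the product, `C/C=[CH:2]\[C:6]([OH:5])=[C:8]=N`. What has moved? The propenyl group: C6-C2 forms and C2-C8 breaks. The reacting atoms C2, C6 and C8 make a ring of three atoms at the transition state.

How did the forecaster get from there to numbers? The forecaster pictured C6 as a carbene-like centre that would accept the migrating bond directly. It reasoned that an alkenyl group should migrate well, since its pi system could assist the bridging. Against that, the forecaster argued that the hydroxyl group would steady C6 and so make the shift costlier. It thought the bond joining two unsaturated carbons should also be costly to break. From this balance it expected a barrier of middling height. The forecaster pictured C2 bridging C6 and C8 with partial bonds to both. It expected the breaking bond to be stretched and the forming bond to be the longer of the two. The forecaster judged that bridged shifts should look balanced, and it guessed a central transition state.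

Now to the optimised saddle point, which has a single imaginary frequency of 498i cm-1. Take the new bond before anything else. Where does the migrating carbon stand relative to its destination? The saddle point shows a C6-C2 distance of 1.81 Å at the transition state. On this distance, the forecast of 2.00 Å for C6-C2 was 0.19 Å too long. For scale, the same pair of atoms ends up with a C6-C2 distance of 1.46 Å at the product end of the path.

And the old bond? It starts with a C2-C8 distance of 1.46 Å at the reactant end of the path, and the calculation finds a C2-C8 distance of 1.64 Å at the transition state. The forecast of 1.72 Å for C2-C8 was 0.08 Å too long, which counts as a hit.

How high is the saddle point? You need a convention before any energy: unless something else is named, an energy here is an electronic energy at ωB97M-V/def2-TZVP on geometries from B3LYP-D3(BJ)/def2-SVP in the gas phase, and a barrier is counted from the minimum at the reactant end of the path. Two other methods can be set beside it. One gives a 28.0 kcal/mol barrier in electronic energy above the minimum at the reactant end of the path at B3LYP-D3(BJ)/def2-SVP in the gas phase. Another gives a 25.1 kcal/mol barrier in electronic energy above the minimum at the reactant end of the path at M06-2X/def2-TZVP//B3LYP-D3(BJ)/def2-SVP in the gas phase. The reference method yields a 28.2 kcal/mol barrier in electronic energy above the minimum at the reactant end of the path at ωB97M-V/def2-TZVP//B3LYP-D3(BJ)/def2-SVP in the gas phase. As for the height, the blind forecast of 18.0 kcal/mol for the barrier in electronic energy above the minimum at the reactant end of the path at ωB97M-V/def2-TZVP//B3LYP-D3(BJ)/def2-SVP in the gas phase was 10.2 kcal/mol too low. The step as a whole comes with a reaction energy of -26.1 kcal/mol in electronic energy between the minima at the two ends of the path at ωB97M-V/def2-TZVP//B3LYP-D3(BJ)/def2-SVP in the gas phase.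

One question is left: how far along the path does the saddle point sit? That is read from bond orders. A word on what they mean here: bond orders are Wiberg bond orders in the IAO basis and charges are IAO charges, at B3LYP-D3(BJ)/def2-SVP. At the saddle point you find a C6-C2 bond order of 0.51 at the transition state and a C2-C8 bond order of 0.68. Expressed as progress, C6-C2 has made 47% of its change in bond order, and C2-C8 has made 39% of its change in bond order. For the pair, the two forming and breaking bonds have made 43% of their change in bond order on average. With regard to position, the blind forecast that the transition state would be central holds: this is a central transition state.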